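Start with the groups at the reacting atoms, an ethyl group on the nitrone nitrogen and a propyl chain on the nitrile carbon: `CC[N+:8](=[CH2:4])[O-:1].CCC[C:5]#[N:9]>>CCC[C:5]1=[N:9][CH2:4][N:8](CC)[O:1]1`.

The step drawn here, read from left to right, is a 1,3-dipolar cycloaddition of a nitrone to a nitrile.

The nitrone `CC[N+:8](=[CH2:4])[O-:1]` has a methylene end, C4, double-bonded to N8, and N8 also carries O1; N8 bears the formal plus charge and O1 the formal minus charge. The nitrile `CCC[C:5]#[N:9]` is butanenitrile: the propyl chain stands on C5, and N9, at the other end of the triple bond, carries no substituent. The product `CCC[C:5]1=[N:9][CH2:4][N:8](CC)[O:1]1` is a neutral five-membered ring holding one oxygen, two nitrogens and two carbons, with no formal charges left. Two new bonds close it: C4-N9 joins the methylene carbon to the nitrile nitrogen, and O1-C5 joins the nitrone oxygen to the nitrile carbon. No pair of atoms bonded on the left comes apart. C4-N8 drops to a single bond, and N9-C5, a triple bond on the left, is a double bond on the right. C4 now stands between the two nitrogens N8 and N9, with its two hydrogens on it.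

All energies are electronic energies in the gas phase; one set of geometries, optimised at B3LYP-D3(BJ)/def2-SVP, serves both levels; by reaction energy is meant the difference between the separate, relaxed molecules of the two sides. From B3LYP/def2-SVP to B3LYP-D3(BJ)/def2-SVP this step's reaction energy goes from -21.0 kcal/mol to -25.9 kcal/mol: a shift of -4.9 kcal/mol. Among the 67 steps counted for this class, shifts run from -6.9 kcal/mol to -4.8 kcal/mol in eight cases of ten, with a median of -5.8 kcal/mol; among those counted, this step lies inside that span. For a further step in this class, take 5.8 kcal/mol off the value at B3LYP/def2-SVP, and the result estimates that step's reaction energy at B3LYP-D3(BJ)/def2-SVP, usually to within 1.1 kcal/mol, that span's farthest reach from its median; that margin is on the change of level alone. For this step the rule yields -21.0 kcal/mol less 5.8 kcal/mol, that is -26.8 kcal/mol, where B3LYP-D3(BJ)/def2-SVP gives -25.9 kcal/mol; the two values lie 0.9 kcal/mol apart, inside the margin.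

How often such an estimate holds was counted on some computed cases of the class; for further cases it may hold less often.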